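`N#CC[C:8](=[O:9])[CH:7]=[C:3]=[O:1].FC(F)(F)[CH:6]=[O:4]>>N#CC[C:8]1=[CH:7][C:3](=[O:1])[O:4][C@@H:6](C(F)(F)F)[O:9]1`

`N#CC[C:8](=[O:9])[CH:7]=[C:3]=[O:1].[CH2:6]=[O:4]>>N#CC[C:8]1=[CH:7][C:3](=[O:1])[O:4][CH2:6][O:9]1`

Taken from left to right as drawn, the one reaction is a [4+2] cycloaddition of an alpha-oxoketene with a carbonyl compound to a 1,3-dioxin-4-one and so is the other.

The single change between the two structures lies on C6: the trifluoromethyl member has a trifluoromethyl group there, and the hydrogen member has a hydrogen atom in its place. On the left-hand side of each reaction stand two separate molecules. One is the same in both members: a chain in which a cyanomethyl group sits on the ketone carbon C8, which is double-bonded to O9 and joined to C7, while C7 is double-bonded to the ketene carbon C3, which carries O1. The other is the carbonyl compound, with C6 double-bonded to O4. The right-hand side of each reaction is one molecule, built on a six-membered ring of O9, C8, C7, C3, O4 and C6. Two bonds are new in it: O9-C6 forms and C3-O4 forms. C8-C7 rises to a double bond. O9-C8 drops to a single bond, C7-C3 drops to a single bond and C6-O4 drops to a single bond. The changed group sits directly on C6, an atom whose bonds change: on the left-hand side at the carbonyl carbon, on the right-hand side at the ring carbon between O4 and O9.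

The reaction energies compared are electronic ones, for the gas phase; which member has the lower, that is the more negative, reaction energy is said only for differences above 1.0 kcal/mol; the structures of reactants and products were optimised once, at B3LYP-D3(BJ)/def2-SVP, and both levels use them; a reaction energy is, for both members, the difference between the separate, relaxed molecules of the two sides, left-hand side subtracted from right-hand side. Taken at B3LYP-D3(BJ)/def2-SVP, the reaction energy is -32.8 kcal/mol in the trifluoromethyl member's case and -34.0 kcal/mol in the hydrogen member's: a difference of 1.2 kcal/mol, and the hydrogen member lies lower. The trifluoromethyl member has a reaction energy of -24.3 kcal/mol at B3LYP-D3(BJ)/def2-TZVP, the hydrogen member one of -27.6 kcal/mol; the hydrogen member's reaction energy is the lower of the two, by 3.3 kcal/mol. Subtracting the trifluoromethyl member's reaction energy from the hydrogen member's gives the energy of a formal exchange: the hydrogen member's reaction forwards, the trifluoromethyl member's backwards. On going from B3LYP-D3(BJ)/def2-SVP to B3LYP-D3(BJ)/def2-TZVP the reaction energy of the trifluoromethyl member shifts by +8.5 kcal/mol, the one of the hydrogen member by +6.4 kcal/mol; the difference reads -1.2 kcal/mol at B3LYP-D3(BJ)/def2-SVP and -3.3 kcal/mol at B3LYP-D3(BJ)/def2-TZVP and so changes by 2.1 kcal/mol. From 468 reactions of this class 824 pairs were formed and counted: a pair's difference changes by a median of 0.5 kcal/mol, against 7.5 kcal/mol for a reaction energy alone, both as sizes; in eight pairs out of ten the change is 1.0 kcal/mol or less; a lower member is named at B3LYP-D3(BJ)/def2-SVP in 551 pairs; at B3LYP-D3(BJ)/def2-TZVP that member stays lower in 502, gives way in none, and the call is too close in 49; that count includes this pair. If a further pair from the class is to be judged, no correction is applied: the difference at B3LYP-D3(BJ)/def2-SVP is taken over at B3LYP-D3(BJ)/def2-TZVP, and eight times out of ten that misses by 1.0 kcal/mol or less; the lower member stays the lower in 502 of 551 pairs that can be ranked; for a single reaction energy the median shift is 7.5 kcal/mol, two times the difference's 0.5 kcal/mol or more; whether either level is right in itself, these counts do not say. This pair's own difference changes by 2.1 kcal/mol between the two settings, outside the rule's 1.0 kcal/mol; the ranking is the same both times: the hydrogen member lies lower at B3LYP-D3(BJ)/def2-SVP and at B3LYP-D3(BJ)/def2-TZVP.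

How often such an estimate holds was counted on some computed cases of the class; for further cases it may hold less often.

For steps of this kind the more reliable ωB97M-V/def2-TZVP puts the reaction energy about 6 kcal/mol lower than B3LYP-D3(BJ)/def2-TZVP does.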